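Question: for the step `C/[CH:7]=[N:8]/[NH:4][CH2:5][C:1]#N>>C[C@H:7]([C:1]#N)/[N:8]=[NH+:4]\[CH2-:5]`, how high is the barrier at the level of the geometry, and what do the other levels give for it when applied to the same optimised structures?

Answer. C7-C1 forms and C5-C1 breaks. In the reactant `C/[CH:7]=[N:8]/[NH:4][CH2:5][C:1]#N` the cyano carbon C1 is bonded to the methylene carbon C5, which is bonded to N4; N4 bears a hydrogen and is bonded to N8, and N8 is doubly bonded to C7, the carbon that carries the methyl group. In the product `C[C@H:7]([C:1]#N)/[N:8]=[NH+:4]\[CH2-:5]` the cyano group stands on C7. The chain C5, N4, N8, C7 stays joined throughout, so the cyano group passes from one end of this chain of four atoms to the other. As drawn, the product has a negative formal charge on C5 and a positive formal charge on N4, while the reactant is drawn with no formal charges at all. The double bond, drawn between C7 and N8 in the reactant, is drawn between N8 and N4 in the product.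

Two things are open. How high is the saddle point above the reactant minimum? How far does that number differ from level to level?

One convention comes ahead of the energies: the level is B3LYP-D3(BJ)/def2-SVP in the gas phase and the energies are given in electronic energy, unless something else is named; a barrier is counted from the minimum at the reactant end of the path. With the geometry's own level, the migration of the cyano group has a barrier of 40.4 kcal/mol in electronic energy above the minimum at the reactant end of the path at B3LYP-D3(BJ)/def2-SVP in the gas phase. The product minimum is reached with a 19.0 kcal/mol reaction energy in electronic energy between the minima at the two ends of the path at B3LYP-D3(BJ)/def2-SVP in the gas phase.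

The remaining levels are single points on the saddle point and the minima optimised as above. Next in line by name is the level with the same basis set, and it yields a barrier of 41.5 kcal/mol in electronic energy above the minimum at the reactant end of the path at B3LYP/def2-SVP//B3LYP-D3(BJ)/def2-SVP in the gas phase. As for the shift, in electronic energy in the gas phase, the change from B3LYP-D3(BJ)/def2-SVP to B3LYP/def2-SVP//B3LYP-D3(BJ)/def2-SVP raises the barrier, counted from the minimum at the reactant end of the path, by 1.1 kcal/mol. Its value for the whole step is a 19.8 kcal/mol reaction energy in electronic energy between the minima at the two ends of the path at B3LYP/def2-SVP//B3LYP-D3(BJ)/def2-SVP in the gas phase.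

The third level returns a barrier of 44.6 kcal/mol in electronic energy above the minimum at the reactant end of the path at ωB97M-V/def2-TZVP//B3LYP-D3(BJ)/def2-SVP in the gas phase. For the step from end to end it has a 20.5 kcal/mol reaction energy in electronic energy between the minima at the two ends of the path at ωB97M-V/def2-TZVP//B3LYP-D3(BJ)/def2-SVP in the gas phase. Against the geometry's own level, in electronic energy in the gas phase, the change from B3LYP-D3(BJ)/def2-SVP to ωB97M-V/def2-TZVP//B3LYP-D3(BJ)/def2-SVP raises the barrier, counted from the minimum at the reactant end of the path, by 4.3 kcal/mol.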